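Student: In `CC(=O)[c:8]1nc[cH:7][n:6][n:1]1.c1ccc(C[C:9]#[CH:2])nc1>>CC(=O)[c:8]1nc[cH:7][cH:2][c:9]1Cc1ccccn1.[N:6]#[N:1]`, which bonds change first, and what does the step cost?

Tutor: Begin with the frontier orbitals and the names of the two molecules: partner A is `CC(=O)[c:8]1nc[cH:7][n:6][n:1]1`, which bears N1, N6, C7 and C8, and partner B is `[CH:2]#[C:9]Cc1ccccn1`, which bears C2 and C9. Partner A has the HOMO of partner A at -6.9 eV at B3LYP-D3(BJ)/def2-SVP and the LUMO of partner A at -2.6 eV at B3LYP-D3(BJ)/def2-SVP. Partner B has the HOMO of partner B at -7.0 eV at B3LYP-D3(BJ)/def2-SVP and the LUMO of partner B at -1.0 eV at B3LYP-D3(BJ)/def2-SVP. Which pairing of filled and empty orbital is the closer one? Cross them over and compare: the gap from the HOMO of partner A to the LUMO of partner B at B3LYP-D3(BJ)/def2-SVP, 5.9 eV, is larger than the gap from the HOMO of partner B to the LUMO of partner A at B3LYP-D3(BJ)/def2-SVP, 4.3 eV.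

Now read the drawing. Partner A is a six-membered ring with three nitrogens, and an acetyl group stands on C8. N1 and N6 are neighbours in that ring, with C8 bonded to N1 and C7 bonded to N6. Partner B is a terminal alkyne: C2 carries a hydrogen, and C9 carries a methylene group that leads on to a second ring. The product side shows `CC(=O)[c:8]1nc[cH:7][cH:2][c:9]1Cc1ccccn1` and `[N:6]#[N:1]`. Two bonds form, C8-C9 and C7-C2, and two break, C8-N1 and N6-C7. C7 and C2 each carry a hydrogen, while C8 and C9 carry the substituents. Do the two new bonds come on at one pace? And where do the two breaking bonds stand meanwhile?

The step drawn here, read from left to right, is a Diels-Alder reaction of a triazine or pyridazine with an alkyne in which dinitrogen leaves in the same kinetic step. From the saddle point the path followed at this level leads down to the aromatic ring and dinitrogen; at the bicyclic adduct's geometry, far below the saddle point, it crosses a nearly flat shelf, falling only a little, without stopping at a minimum: on this path cycloaddition and loss of dinitrogen are one step.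

Bond orders are Wiberg bond orders in the IAO basis and charges are IAO charges, at B3LYP-D3(BJ)/def2-SVP. At the saddle point the optimised structure has 2.41 Å for C8-C9 and 2.01 Å for C7-C2 and 1.38 Å for C8-N1 and 1.39 Å for N6-C7 at the transition state. Which of the new bonds has come further? Here, the bond order of C7-C2 at the transition state, 0.43, is larger than that of C8-C9, 0.26. Then the ring bonds: the bond order of C8-N1 at the transition state, 1.25, and that of N6-C7, 1.22, are about the same. Along the path C7-C2 changes before C8-N1, and along the path N6-C7 and C8-N1 change together. The four forming and breaking bonds have made 20% of their change in bond order on average at the transition state, and the saddle point is early. The path runs in two stages through a single transition state, with no minimum between them. What moves in the saddle point itself? The structure has a single imaginary frequency of 514i cm-1, and C7-C2 makes up 69% of the stretching of the four forming and breaking bonds in the imaginary mode.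

Has charge moved onto or off the alkyne? At its terminal carbon the calculation has -0.25 e on C2 at the reactant end of the path, and then -0.20 e on C2 at the transition state.

What does it cost to bend each molecule into this shape? For the energies, here the level is ωB97M-V/def2-TZVP//B3LYP-D3(BJ)/def2-SVP in the gas phase, energies are told in free energy (harmonic, 1 M) and a barrier is measured from the separated molecules, save where something else is named. The bending comes first: the electronic distortion energy of partner B at B3LYP-D3(BJ)/def2-SVP in the gas phase, 16.7 kcal/mol, is smaller than that of partner A, 23.1 kcal/mol. Set against that stands an electronic interaction energy of -22.6 kcal/mol between the two distorted partners at the transition state at B3LYP-D3(BJ)/def2-SVP in the gas phase.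

How high is the step, then? The calculation gives a barrier of 35.9 kcal/mol at ωB97M-V/def2-TZVP//B3LYP-D3(BJ)/def2-SVP in the gas phase, in free energy (harmonic, 1 M), above the separated molecules.

And where does it end? The two sides are separated by a reaction energy of -100.0 kcal/mol at ωB97M-V/def2-TZVP//B3LYP-D3(BJ)/def2-SVP in the gas phase, in free energy (harmonic, 1 M), between the separate, relaxed molecules of the two sides.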